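In the reactant `CCC/[CH:6]=[CH:7]/[CH2:9][O:3][C:8](OC)=[CH2:5]` the oxygen O3 links two pieces. On one side stands C8, which carries a methoxy group and is doubly bonded to the methylene end C5. On the other side stands the methylene C9, joined to the alkene C7 and C6, and C6 bears a propyl chain. In the product `CCC[C@H:6]([CH2:5][C:8](OC)=[O:3])[CH:7]=[CH2:9]` C6 is a stereocentre with the propyl chain, a vinyl group and the methylene C5 of a methyl ester on it.

Which bonds must change to get from one drawing to the other? C5-C6 forms and O3-C9 breaks. C8-O3 rises to a double bond, and so does C9-C7. C5-C8 drops to a single bond, and so does C7-C6. The reacting atoms form a ring of six atoms at the transition state, and the path followed is the one whose ring has the boat shape.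

What would one expect from the structures alone? The forecaster reasoned that a cyclic shift of this kind should pass through a single saddle with no intermediate. For the height, the forecaster thought that the methoxy group would ease the climb relative to a plain allyl vinyl ether, while the boat shape was expected to add a penalty. The forecaster argued that the break at oxygen should run before the carbon-carbon bond formation, because in the forecaster's view the oxygen would support positive character growing on the allyl part. The methoxy group, it thought, would bring the two changes closer without reversing them. The forecaster judged that the saddle should sit midway along the change.

Now the path itself. Two conventions apply: what follows is electronic energy at B3LYP-D3(BJ)/def2-SVP in the gas phase wherever nothing else is named, with each barrier counted from the minimum at the reactant end of the path, and the charges are IAO charges and the bond orders are of Wiberg's kind, in the IAO basis.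

Where do C5 and C6 stand at the start of the bond changes, and what has the energy cost been there? 2% into the stretch of the path in which the bonds change, the electronic energy at B3LYP-D3(BJ)/def2-SVP in the gas phase stands at 10.9 kcal/mol above the minimum at the reactant end of the path; C5-C6 is 2.87 Å long (bond order 0.03), O3-C9 is 1.49 Å long (0.85).

The next place to look is the top of the profile, again at the gap between C5 and C6 and at the link from O3 to C9. 37% into that stretch the energy stands at 20.2 kcal/mol; C5-C6 is 2.56 Å long (bond order 0.23), O3-C9 is 1.90 Å long (0.45).

How high is the top? The profile has a barrier of 20.2 kcal/mol in electronic energy above the minimum at the reactant end of the path at B3LYP-D3(BJ)/def2-SVP in the gas phase. A single-point energy on the same geometries yields a barrier of 25.4 kcal/mol in electronic energy above the minimum at the reactant end of the path at ωB97M-V/def2-TZVP//B3LYP-D3(BJ)/def2-SVP in the gas phase. Set against the first of these, the blind forecast of 28.0 kcal/mol for the barrier in electronic energy above the minimum at the reactant end of the path at B3LYP-D3(BJ)/def2-SVP in the gas phase lies 7.8 kcal/mol over the calculated value.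

Is there any stop along the way? The blind forecast that the path would run in one stage holds: the path runs in one stage.

Where in the bond changes does the saddle fall? On this question, the forecast that the transition state would be central does not hold: judged by how far the bond changes have come, the transition state is early.

Which of the two sigma bonds moves first? O3-C9 reaches half of its change at 36% of the stretch of the path in which the bonds change, whereas C5-C6 reaches half of its change at 57% of that stretch. As for the sequence, the blind forecast that O3-C9 would change before C5-C6 along the path holds: along the path C5-C6 lags behind O3-C9.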